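How high is the barrier for closing this ring, and how much does the number depend on the level of theory?

Let us start with the step as drawn: `C[C:5](=[CH2:9])[N-:1][N+:4]#[C:8]C#N>>C[C:5]1=[N:1][N:4]=[C:8](C#N)[CH2:9]1`. On the left stands an open chain. C5 carries a methyl group and is double-bonded to the methylene end, C9. C5 also holds N1, which bears the formal negative charge, and N1 is joined to N4, which bears the formal positive charge. N4 is triple-bonded to C8, and C8 carries the cyano group. On the right, the methyl group and the cyano group sit on the same carbons as before, and the chain has closed into a five-membered ring of C5, N1, N4, C8 and C9.

Now read the bonds off the two sides. C8-C9 is the new bond. C5-C9 drops to a single bond, N1-C5 rises to a double bond, and C8-N4 goes from triple to double as drawn.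

As drawn, from left to right, this step is a 1,5-electrocyclisation of an N-vinyl nitrile imine.

Two questions are open now. How high is the barrier on the way to the ring? And how far does that number differ from one level of theory to another?

To answer them we need the saddle point and the minima on both sides of it. These structures were optimised at B3LYP-D3(BJ)/def2-SVP, and each other level here is a single point on them. Unless the sentence names something else, read every energy as electronic energy at B3LYP-D3(BJ)/def2-SVP in the gas phase and every barrier as measured from the reactant at its lowest located minimum.

For the level of the geometry itself, the calculation finds a barrier of 18.5 kcal/mol at B3LYP-D3(BJ)/def2-SVP in the gas phase, in electronic energy, above the reactant at its lowest located minimum. The closure of the ring comes with a -38.3 kcal/mol reaction energy at B3LYP-D3(BJ)/def2-SVP in the gas phase, in electronic energy, between the reactant and the product, each at its lowest located minimum.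

Next, take the level that keeps the same functional and has another basis set. That single point gives a barrier of 15.1 kcal/mol at B3LYP-D3(BJ)/6-31G(d)//B3LYP-D3(BJ)/def2-SVP in the gas phase, in electronic energy, above the reactant at its lowest located minimum. For the whole step it yields a -44.0 kcal/mol reaction energy at B3LYP-D3(BJ)/6-31G(d)//B3LYP-D3(BJ)/def2-SVP in the gas phase, in electronic energy, between the reactant and the product, each at its lowest located minimum. From B3LYP-D3(BJ)/def2-SVP to B3LYP-D3(BJ)/6-31G(d)//B3LYP-D3(BJ)/def2-SVP the barrier, counted from the reactant at its lowest located minimum, falls by 3.4 kcal/mol; both barriers are in electronic energy in the gas phase.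

The remaining level has a functional and a basis set of its own. Its single point comes to a barrier of 15.3 kcal/mol at ωB97X-D/6-311+G(d,p)//B3LYP-D3(BJ)/def2-SVP in the gas phase, in electronic energy, above the reactant at its lowest located minimum. The step as a whole carries a -50.7 kcal/mol reaction energy at ωB97X-D/6-311+G(d,p)//B3LYP-D3(BJ)/def2-SVP in the gas phase, in electronic energy, between the reactant and the product, each at its lowest located minimum. From B3LYP-D3(BJ)/def2-SVP to ωB97X-D/6-311+G(d,p)//B3LYP-D3(BJ)/def2-SVP the barrier, counted from the reactant at its lowest located minimum, falls by 3.2 kcal/mol; both barriers are in electronic energy in the gas phase.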